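`F[C:2]F.C[C:5](Br)=[CH2:6]`

Start with what you can read off the drawing, and look at the reacting atoms. C2 carries two fluorines and nothing else, C5 carries a methyl group and a bromine, and C6 is a bare methylene end: `F[C:2]F.C[C:5](Br)=[CH2:6]>>C[C@:5]1(Br)[C:2](F)(F)[CH2:6]1`. The step drawn here, read from left to right, is an addition of a singlet carbene to an alkene (cyclopropanation). What are the molecules? On the left you have two: the carbene, whose one carbon is C2, and the alkene, whose double bond joins C5 to C6. On the right you have one molecule, a cyclopropane. How many atoms stand in its ring? Three, all of them carbon. What is new on the product side? C2-C6 forms, and C2-C5 forms. And what is gone? No drawn bond breaks, and C5-C6 drops to a single bond. What do you see at C5 in the product? It has four different groups on it, and the drawing gives it one definite configuration. Only the level of the energy changes: the geometries are those of B3LYP-D3(BJ)/def2-SVP; all energies are electronic energies in the gas phase; a reaction energy is the difference between the separate, relaxed molecules of the two sides. From B3LYP/def2-SVP to B3LYP-D3(BJ)/def2-SVP this step's reaction energy goes from -48.7 kcal/mol to -52.0 kcal/mol: the reaction energy shifts by -3.3 kcal/mol. Within the class, over 134 counted steps, the median shift is -4.2 kcal/mol and eight of ten fall between -7.1 kcal/mol and -3.4 kcal/mol; this step is among those counted and lies over that span. For a further step of this class, take 4.2 kcal/mol off the value at B3LYP/def2-SVP, and the result estimates its reaction energy at B3LYP-D3(BJ)/def2-SVP, with a margin of 2.9 kcal/mol (how far the span above reaches from its median); the margin is on the shift between the two levels alone, not on how accurate either level is. On this step: -48.7 kcal/mol less 4.2 kcal/mol gives -52.9 kcal/mol, against -52.0 kcal/mol at B3LYP-D3(BJ)/def2-SVP; 0.9 kcal/mol apart, inside the margin; a step beyond the span's end nearer the median can still lie inside the margin, which is the span's longer side.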